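`C/[N+:7]([CH2-:6])=[CH:3]\C#N.C/[CH:4]=[CH:2]/[N+](=O)[O-]>>C[N:7]1[CH2:6][C@@H:4](C)[C@H:2]([N+](=O)[O-])[C@@H:3]1C#N`

`C/[N+:7]([CH2-:6])=[CH:3]\C#N.C/[CH:4]=[CH:2]/C=O>>C[N:7]1[CH2:6][C@@H:4](C)[C@H:2](C=O)[C@@H:3]1C#N`

Taken from left to right as drawn, the one reaction is a 1,3-dipolar cycloaddition of an azomethine ylide to an alkene and so is the other.

Both the nitro member and the formyl member start from the same azomethine ylide on the left-hand side. Its nitrogen N7 carries a methyl group and is joined to the methylene end C6 and, by a double bond, to C3, which bears the cyano group. The second molecule on the left-hand side is in each case an alkene with a methyl group on C4 and the varied group on C2. The right-hand side of each reaction is one molecule with a five-membered ring. That ring runs from N7 through C6, C4, C2 and C3 back to N7. Two bonds are new on the right-hand side of both members: C3-C2 forms and C6-C4 forms. C2-C4 drops to a single bond, the double bond between N7 and C3 is drawn single in the ring, and the formal charges on N7 and C6 are gone. The one group changed from member to member is the group on C2: a nitro group in the nitro member, a formyl group in the formyl member. On both sides of each reaction that group stands directly on C2, an atom whose bonds change.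

Both reaction energies are defined alike: the difference between the separate, relaxed molecules of the two sides, with the left-hand side subtracted; which member has the lower, that is the more negative, reaction energy is said only for differences above 1.0 kcal/mol; the structures of reactants and products were optimised once, in the gas phase, and both media use them; the level B3LYP-D3(BJ)/def2-SVP and electronic energy are common to the four reaction energies.

In the gas phase the nitro member shows a reaction energy of -54.5 kcal/mol, the formyl member one of -50.7 kcal/mol; the difference comes to 3.8 kcal/mol, and the lower value belongs to the nitro member.

The nitro member's reaction energy in a conductor-like polarizable continuum model of acetonitrile amounts to -48.5 kcal/mol, the formyl member's to -45.0 kcal/mol; the nitro member's reaction energy is the lower of the two, by 3.5 kcal/mol.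

Subtracting the nitro member's reaction energy from the formyl member's gives the energy of a formal exchange: the formyl member's reaction forwards, the nitro member's backwards.

The shifts from the gas phase to the conductor-like model of acetonitrile are +6.0 kcal/mol (the nitro member) and +5.7 kcal/mol (the formyl member); with its sign, the difference is +3.8 kcal/mol before and +3.5 kcal/mol after the change, 0.3 kcal/mol apart.

For 381 pairs from 354 reactions of the class, signs aside, the median is 4.3 kcal/mol for a reaction energy's shift and 0.5 kcal/mol for a difference's change, and 1.0 kcal/mol bounds the change in eight pairs out of ten; ranking is possible in the gas phase for 298 pairs: in the conductor-like model of acetonitrile the ranking comes out the same in 280, opposite in none, too close to call in 18; this pair was itself counted.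

Looking ahead to the next pair of this class, the difference in the conductor-like model of acetonitrile can be put equal to the one in the gas phase, a rule that is off by 1.0 kcal/mol or less eight times out of ten; of the 298 ranked pairs the ranking survives in 280; the 0.5 kcal/mol of a difference compares with 4.3 kcal/mol for a reaction energy on its own: at least double; the 1.0 kcal/mol reflects how the differences scatter, not how accurate the continuum model is.

In this pair the difference changes by 0.3 kcal/mol, within the rule's 1.0 kcal/mol; in the gas phase as in the conductor-like model of acetonitrile, the lower reaction energy belongs to the nitro member.

How often such an estimate holds was counted on some computed cases of the class; for further cases it may hold less often.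

With the geometries unchanged, a better level, ωB97M-V/def2-TZVP, gives gas-phase reaction energies of -61.9 kcal/mol for the nitro member and -58.8 kcal/mol for the formyl member.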